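The ring to look at is the one in which the bonds change, and at the saddle point of this step it holds five reacting atoms: `COC(=O)C[N:8]=[N+:5]=[N-:3].O=[N+]([O-])[CH:2]=[CH2:9]>>COC(=O)C[N:8]1[N:5]=[N:3][CH2:9][C@H:2]1[N+](=O)[O-]`. N8, N5 and N3 are the azide chain; C2 and C9 are the two alkene carbons.

The step drawn here, read from left to right, is a 1,3-dipolar cycloaddition of an azide to an alkene.

N8 carries the arm with the ester group, and C2 carries the nitro group. Two new bonds close the five-membered ring of the product: N8-C2 forms, and N3-C9 forms. C2-C9 drops to a single bond, and so does N8-N5.

The saddle point and the minima on both sides were optimised at B3LYP-D3(BJ)/def2-SVP, and each further level here is a single point on those structures. A chemist reading such a result has three plain questions. How high is the barrier at the level that found the geometry? What number does each other level give on the same structures? How far does each of those numbers stand from the first one?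

Unless the sentence names something else, read every energy as electronic energy at B3LYP-D3(BJ)/def2-SVP in the gas phase and every barrier as measured from the separated molecules.

The step itself costs a barrier of 8.5 kcal/mol in electronic energy above the separated molecules at B3LYP-D3(BJ)/def2-SVP in the gas phase. The single points begin with a barrier of 11.3 kcal/mol in electronic energy above the separated molecules at M06-2X/6-31G(d)//B3LYP-D3(BJ)/def2-SVP in the gas phase. The sister level with another basis set gives a barrier of 13.8 kcal/mol in electronic energy above the separated molecules at M06-2X/6-311+G(d,p)//B3LYP-D3(BJ)/def2-SVP in the gas phase. A different functional on that same basis set brings a barrier of 15.3 kcal/mol in electronic energy above the separated molecules at ωB97X-D/6-311+G(d,p)//B3LYP-D3(BJ)/def2-SVP in the gas phase. The remaining level, with its own functional and basis set, has a barrier of 15.7 kcal/mol in electronic energy above the separated molecules at ωB97M-V/def2-TZVP//B3LYP-D3(BJ)/def2-SVP in the gas phase.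

Now the other end of the step, the product against the two starting molecules. The geometry's own level has a reaction energy that comes to -33.2 kcal/mol in electronic energy between the separate, relaxed molecules of the two sides at B3LYP-D3(BJ)/def2-SVP in the gas phase. Taking the single points in the same sequence, the calculation has a reaction energy that comes to -39.0 kcal/mol in electronic energy between the separate, relaxed molecules of the two sides at M06-2X/6-31G(d)//B3LYP-D3(BJ)/def2-SVP in the gas phase. Its sister level gives a reaction energy that comes to -35.8 kcal/mol in electronic energy between the separate, relaxed molecules of the two sides at M06-2X/6-311+G(d,p)//B3LYP-D3(BJ)/def2-SVP in the gas phase. The next one brings a reaction energy that comes to -36.1 kcal/mol in electronic energy between the separate, relaxed molecules of the two sides at ωB97X-D/6-311+G(d,p)//B3LYP-D3(BJ)/def2-SVP in the gas phase. The remaining one has a reaction energy that comes to -35.1 kcal/mol in electronic energy between the separate, relaxed molecules of the two sides at ωB97M-V/def2-TZVP//B3LYP-D3(BJ)/def2-SVP in the gas phase.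

Back to the barrier, and to the distance of each single point from the geometry's own level, in the same sequence. Taking the levels in turn, set against B3LYP-D3(BJ)/def2-SVP, M06-2X/6-31G(d)//B3LYP-D3(BJ)/def2-SVP raises the barrier, counted from the separated molecules, by 2.8 kcal/mol; both barriers are in electronic energy in the gas phase. Next, set against B3LYP-D3(BJ)/def2-SVP, M06-2X/6-311+G(d,p)//B3LYP-D3(BJ)/def2-SVP raises the barrier, counted from the separated molecules, by 5.3 kcal/mol; both barriers are in electronic energy in the gas phase. For the third single point, set against B3LYP-D3(BJ)/def2-SVP, ωB97X-D/6-311+G(d,p)//B3LYP-D3(BJ)/def2-SVP raises the barrier, counted from the separated molecules, by 6.8 kcal/mol; both barriers are in electronic energy in the gas phase. And for the remaining level, set against B3LYP-D3(BJ)/def2-SVP, ωB97M-V/def2-TZVP//B3LYP-D3(BJ)/def2-SVP raises the barrier, counted from the separated molecules, by 7.2 kcal/mol; both barriers are in electronic energy in the gas phase.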